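Which bonds does the step `CS[C:8](=[S:2])[O:3][c:6]1cccc(C(C)C)c1>>CS[C:8]([S:2][c:6]1cccc(C(C)C)c1)=[O:3]` make and break, between which labelled atoms, and what stands at those atoms on each side?

C6-S2 has to be made and C6-O3 has to be broken. As drawn, from left to right, this step is a 1,3 shift of an aryl group from oxygen to sulfur in O-aryl thiono compounds.

The reactant is a dithiocarbonate ester: its central carbon, C8, carries S2 through a double bond, O3 through a single bond, and a methylsulfanyl group. O3 is the link between C8 and the aryl ring, where it is bonded to C6. C6 is a ring carbon with no hydrogen, and its two ring neighbours each carry one hydrogen. The isopropyl group stands on the ring meta to C6, two ring bonds away from it. The product is a dithiocarbonate ester of the carbonyl type, with both sulfur atoms on C8: O3 is a terminal oxygen, and S2 is the link between C8 and C6. O3-C8 rises to a double bond, and C8-S2 drops to a single bond.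

A reaction energy is the difference between the reactant and the product, each at its lowest located minimum; the two levels differ in how the energy is computed, not in the structures: the geometries are those of B3LYP-D3(BJ)/def2-SVP; the comparison is of electronic energies in the gas phase. This step's reaction energy is -13.4 kcal/mol at B3LYP-D3(BJ)/def2-SVP and -15.5 kcal/mol at B3LYP-D3(BJ)/def2-TZVP: a shift of -2.1 kcal/mol. In this class, with 253 steps counted, the median shift is -2.4 kcal/mol, with eight of ten between -2.9 kcal/mol and -2.2 kcal/mol; this step, one of those counted, lies over that span. For a further step in this class, the class's rule gives that step's reaction energy at B3LYP-D3(BJ)/def2-TZVP as the one at B3LYP-D3(BJ)/def2-SVP less 2.4 kcal/mol; 0.5 kcal/mol is the margin, as far as that span reaches from the median; that margin is on the change of level alone. For this step the rule yields -13.4 kcal/mol less 2.4 kcal/mol, that is -15.8 kcal/mol; at B3LYP-D3(BJ)/def2-TZVP the calculation gives -15.5 kcal/mol, 0.3 kcal/mol away, inside the margin; the rule aside, 2.1 kcal/mol separates the value at B3LYP-D3(BJ)/def2-SVP from the value at B3LYP-D3(BJ)/def2-TZVP; since the margin is the span's longer side, a step beyond the end nearer the median can still lie inside it.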